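`CC(C)/[CH:3]=[S+:8]/[O-:4].CO/[CH:5]=[CH:7]\C`

What stays the same? I start there. Both reactions use the same partner, `CC(C)/[CH:3]=[S+:8]/[O-:4]`, with an isopropyl group on C3, S8 in the middle and O4 at the other end. Both alkenes have their double bond between C5 and C7, and both carry a methyl group on C7. In both, two bonds form: C3-C5 and O4-C7. C3, S8, O4, C7 and C5 then make a ring of five atoms. C3-S8 drops to a single bond. C5-C7 drops to a single bond too.

I write both out. The methoxy member: `CC(C)/[CH:3]=[S+:8]/[O-:4].CO/[CH:5]=[CH:7]\C>>CO[C@@H:5]1[C@@H:3](C(C)C)[S:8][O:4][C@@H:7]1C`. The 2-furyl member: `CC(C)/[CH:3]=[S+:8]/[O-:4].C/[CH:7]=[CH:5]\c1ccco1>>CC(C)[C@H:3]1[S:8][O:4][C@H:7](C)[C@@H:5]1c1ccco1`.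

Now what differs. One group, on C5: methoxy in one reaction, 2-furyl in the other. C5 takes one of the new bonds, C3-C5. The change stands directly on a reacting atom, with C7 as its neighbour. What does this swap do to the barrier? And what does it do at the transition state, at C5 and at the atoms around it?

I need energies now. Unless something else is named, barriers are counted from the separated molecules and given in electronic energy, in the gas phase, at ωB97M-V/def2-TZVP//B3LYP-D3(BJ)/def2-SVP. For the swap itself, the calculation has it that from the methoxy member to the 2-furyl member the barrier in electronic energy above the separated molecules at ωB97M-V/def2-TZVP//B3LYP-D3(BJ)/def2-SVP in the gas phase goes down by 3.6 kcal/mol, from 22.1 kcal/mol to 18.5 kcal/mol.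

Next I look inside each transition state, the exo one in each member, with its ring of five reacting atoms. I fix one definition before going on. By bond order is meant the Wiberg bond order in the IAO basis, by charge the IAO charge, at B3LYP-D3(BJ)/def2-SVP.

The changed group sits on C5. The bond to ask about next is C3-C5. How far has it come? C3-C5 has made 40% of its change in bond order at the transition state of the methoxy member, and C3-C5 has made 35% of its change in bond order at the transition state of the 2-furyl member.

Then O4-C7, on the other side of the ring. O4-C7 has made 33% of its change in bond order at the transition state of the methoxy member, and O4-C7 has made 38% of its change in bond order at the transition state of the 2-furyl member.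

I set the two new bonds of the 2-furyl member side by side. At the transition state of the 2-furyl member, O4-C7 and C3-C5 are about equally far along.

Where on the path do the two members stand? The transition state is early in both members.

Where does the step end? In the calculation, the reaction energy in electronic energy between the separate, relaxed molecules of the two sides at ωB97M-V/def2-TZVP//B3LYP-D3(BJ)/def2-SVP in the gas phase for the methoxy member, -34.7 kcal/mol, and that for the 2-furyl member, -35.6 kcal/mol, are about the same.

Now the atoms, one at a time. C5 carries the changed group. I read its computed charge next. The charge on C5 at the transition state of the 2-furyl member, -0.20 e, is more negative than that at the transition state of the methoxy member, 0.02 e.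

Its bonding partner is C3. The charge on C3 at the transition state of the methoxy member, -0.26 e, and that at the transition state of the 2-furyl member, -0.26 e, are about the same.

Then O4, at the other new bond. The charge on O4 at the transition state of the methoxy member, -0.73 e, is more negative than that at the transition state of the 2-furyl member, -0.70 e.

That leaves C7, the carbon with the methyl group. The charge on C7 at the transition state of the 2-furyl member, -0.01 e, is more positive than that at the transition state of the methoxy member, -0.06 e.

Does the charge on C7 go along with the barrier in this pair?

In this pair the lower barrier in electronic energy above the separated molecules at ωB97M-V/def2-TZVP//B3LYP-D3(BJ)/def2-SVP in the gas phase goes with the less negative charge on C7 at the transition state.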